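`C=C(F)/[CH:5]=[CH:4]\[CH:6]=[CH:1]/[CH3:2]>>C=C(F)[CH2:5]/[CH:4]=[CH:6]\[CH:1]=[CH2:2]`

`C=C(c1ccc(C(F)(F)F)cc1)/[CH:5]=[CH:4]\[CH:6]=[CH:1]/[CH3:2]>>C=C(c1ccc(C(F)(F)F)cc1)[CH2:5]/[CH:4]=[CH:6]\[CH:1]=[CH2:2]`

One class holds both reactions shown: taken from left to right as drawn, either one is a [1,5]-sigmatropic hydrogen shift.

The single change between the two structures is one substituent: a fluorine atom in the fluoro member, a 4-(trifluoromethyl)phenyl ring in the 4-(trifluoromethyl)phenyl member. On the left-hand side of each reaction stands an open chain of seven carbons with three double bonds. Read from its substituted end, the chain runs from a terminal methylene to the carbon that bears the changed group, and on through C5, C4, C6 and C1 to C2. Double bonds join the terminal methylene to the substituted carbon, C5 to C4, and C6 to C1, and C2 is a methyl carbon, with H2 as one of its hydrogens. On the right-hand side of each reaction, C5 carries the former H2 and C2 is a terminal methylene. For both members, the H2-C5 bond is new on the right-hand side and the H2-C2 bond is gone. C2-C1 rises to a double bond, C6-C4 rises to a double bond, C1-C6 drops to a single bond, and C4-C5 drops to a single bond. On each side, the changed group sits on the unlabelled carbon bonded to C5: next to an atom whose bonds change, and on none of those atoms. The ring of the 4-(trifluoromethyl)phenyl member carries its trifluoromethyl group at the para position.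

The structures of reactants and products were optimised once, at B3LYP-D3(BJ)/def2-SVP, and their harmonic frequencies come from that level too; which member has the lower, that is the more negative, reaction energy is said only for differences above 1.0 kcal/mol; both reaction energies are defined alike: the difference between the reactant and the product, each at its lowest located minimum, with the left-hand side subtracted; the level B3LYP-D3(BJ)/def2-SVP and the gas phase are common to the four reaction energies; a molecule's zero-point-corrected energy takes in, beside the electronic energy, the energy that its harmonic vibrations keep at absolute zero. In electronic energy the reaction energy of the fluoro member is 6.4 kcal/mol and that of the 4-(trifluoromethyl)phenyl member 4.6 kcal/mol: the 4-(trifluoromethyl)phenyl member is lower in reaction energy by 1.8 kcal/mol. The fluoro member has a reaction energy of 6.4 kcal/mol in the zero-point-corrected energy, the 4-(trifluoromethyl)phenyl member one of 4.8 kcal/mol; the difference comes to 1.6 kcal/mol, and the lower value belongs to the 4-(trifluoromethyl)phenyl member. Subtracting the fluoro member's reaction energy from the 4-(trifluoromethyl)phenyl member's gives the energy of a formal exchange: the 4-(trifluoromethyl)phenyl member's reaction forwards, the fluoro member's backwards. On going from electronic energy to the zero-point-corrected energy the reaction energy of the fluoro member shifts by 0.0 kcal/mol, the one of the 4-(trifluoromethyl)phenyl member by +0.2 kcal/mol: the difference goes from -1.8 kcal/mol to -1.6 kcal/mol, a change of 0.2 kcal/mol. For 146 pairs from 105 reactions of the class, signs aside, the median is 0.2 kcal/mol for a reaction energy's shift and 0.1 kcal/mol for a difference's change, and 0.2 kcal/mol bounds the change in eight pairs out of ten; a lower member is named in electronic energy in 81 pairs; in the zero-point-corrected energy that member stays lower in 74, gives way in none, and the call is too close in 7; this pair is part of that count. In the case of one more pair from this class, the difference in electronic energy serves as the estimate in the zero-point-corrected energy, to within 0.2 kcal/mol eight times out of ten; in 74 of the 81 ranked pairs the lower member stays the same; single reaction energies are shifted at least twice as much, 0.2 kcal/mol against 0.1 kcal/mol in the median; agreement between the two settings is counted; the accuracy of the harmonic treatment is a separate matter. The rule, applied to this pair, misses by 0.2 kcal/mol, within the 0.2 kcal/mol allowed; and the 4-(trifluoromethyl)phenyl member keeps the lower reaction energy from electronic energy to the zero-point-corrected energy.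

How often such an estimate holds was counted on some computed cases of the class; for further cases it may hold less often.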